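Look at the board with me: `F[C:4][F:8].COC(=O)C[C:5]#[C:1]c1ccccc1>>COC(=O)C[C:5]1=[C:1](c2ccccc2)[C@:4]1(F)[F:8]`. What sits on the atoms that react? C4 carries two fluorine atoms, F8 among them, and on the left side those are its only two bonds. C1 bears a phenyl ring. C5 bears a methylene group, and that methylene leads on to the methyl ester, which puts the ester group one carbon away from C5. The step drawn here, read from left to right, is an addition of a singlet carbene to an alkyne (a cyclopropene forms).

Which molecules do you have on each side? On the left there are two: the carbene, a single carbon C4 with its two fluorines, and the alkyne, whose triple bond joins C1 to C5. The two ends of that triple bond are unlike, with the phenyl ring on one and the ester-bearing methylene on the other. On the right there is one molecule, the cyclopropene, and every atom of the two left-hand molecules stands in it. What is new there? Two bonds form, C4-C5 and C4-C1, and both end at the carbene carbon C4, which has four bonds on the right. What is gone? C1-C5 drops to a double bond. How large is the ring? It has three atoms: C1, C4 and C5.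

A single level serves throughout, B3LYP-D3(BJ)/def2-SVP in the gas phase, for geometries and harmonic frequencies too; the two reaction energies told here are taken between the separate, relaxed molecules of the two sides, as the product side's energy less the reactant side's; in this class two molecules become one; each species counts as an ideal gas at 1 atm, 298.15 K. The electronic reaction energy of this step, -60.3 kcal/mol, becomes -43.5 kcal/mol in free energy: the correction amounts to +16.8 kcal/mol. By itself the entropy term is +13.9 kcal/mol: of two molecules' translation and rotation only one molecule's is left in the product; beside the entropy term stands +2.9 kcal/mol of zero-point energy and thermal enthalpy. Across all classes, over 22,021 computed steps in which two molecules become one (none larger than 28 non-hydrogen atoms), the correction has a median of +18.1 kcal/mol, and four in five lie between +16.1 kcal/mol and +19.7 kcal/mol; where no class is known, add 18.1 kcal/mol to the electronic reaction energy and keep a margin of 2.0 kcal/mol. That count is mostly of cycloadditions, though, and a whole class of any kind can lie outside its margin, often at about 15 kcal/mol. Narrowed to this class (239 counted steps) the median correction is +16.0 kcal/mol and four in five fall between +15.2 kcal/mol and +16.9 kcal/mol; the step told here stands inside that range. For a further step of the class: add 16.0 kcal/mol to its electronic reaction energy to obtain the one in free energy; margin 0.9 kcal/mol (how far that range reaches from its median); what the margin covers is the correction's spread, not the error of a reaction energy. Here the rule by the count of molecules yields -42.2 kcal/mol and the calculation -43.5 kcal/mol: a gap of 1.3 kcal/mol, inside that rule's margin of 2.0 kcal/mol. The class's rule yields -60.3 kcal/mol plus 16.0 kcal/mol, that is -44.3 kcal/mol, and leaves 0.8 kcal/mol to the computed -43.5 kcal/mol: inside the class's margin of 0.9 kcal/mol; on this step the class's rule is the closer of the two. B3LYP-D3(BJ)/def2-SVP puts this step's electronic reaction energy too low: on the same geometries ωB97M-V/def2-TZVP gives -53.4 kcal/mol.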